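What happens to the barrier of this step when the kind of calculation changes, and how much should I allow for on a next step of its kind?

Let us begin with the groups that sit on the reacting atoms, and read them from the drawing: `C/[N+:7]([O-:9])=[CH:6]/C1CC1.NC(=O)[CH:2]=[CH2:3]>>C[N:7]1[O:9][C@H:2](C(N)=O)[CH2:3][C@H:6]1C1CC1`. As drawn, from left to right, this step is a 1,3-dipolar cycloaddition of a nitrone to an alkene.

In the nitrone, `C/[N+:7]([O-:9])=[CH:6]/C1CC1`, N7 carries a methyl group and the formal positive charge. O9 is bonded to N7 alone and carries the formal negative charge. C6 bears one hydrogen and a cyclopropyl ring of three carbons, and it is joined to N7 by a double bond, with the methyl group and the cyclopropyl ring drawn trans across it. The alkene partner is acrylamide, `NC(=O)[CH:2]=[CH2:3]`. Its C2 bears one hydrogen and the primary amide group, and its C3 is a methylene end. The cyclopropyl ring and the amide group each stay on their carbon, unchanged as drawn.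

Now the bonds. Two bonds form: C6-C3 joins the carbon end of the nitrone to the methylene end of the alkene, and O9-C2 joins the nitrone oxygen to the carbon that bears the amide group. C6-N7 drops to a single bond, and C3-C2 drops to a single bond. At the transition state the reacting atoms form a ring of five atoms, and the shape of that structure is endo, with the amide carbonyl group s-cis to the reacting C3-C2 double bond.

The product, `C[N:7]1[O:9][C@H:2](C(N)=O)[CH2:3][C@H:6]1C1CC1`, holds one new ring of five atoms and carries no formal charge. C2 and C6 are now stereocentres, C2 with the amide group and O9, C6 with the cyclopropyl ring and N7.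

The geometries come from B3LYP-D3(BJ)/def2-SVP; the barriers, electronic energies in the gas phase, count from the separated molecules. 10.8 kcal/mol at B3LYP/def2-SVP, 2.2 kcal/mol at B3LYP-D3(BJ)/def2-SVP: this step's barrier moves by -8.6 kcal/mol between the two. The class's own record, 299 steps computed alike: a median move of -8.6 kcal/mol, eight of ten from -10.1 kcal/mol to -7.3 kcal/mol: this step lies inside that span. Add the class's median to a barrier at B3LYP/def2-SVP: in eight of ten or more of these steps the sum lay within 1.5 kcal/mol of the barrier at B3LYP-D3(BJ)/def2-SVP; on a next step of the class allow for as much. Tried on this step: 2.2 kcal/mol expected, 2.2 kcal/mol found at B3LYP-D3(BJ)/def2-SVP: off by 0.0 kcal/mol, inside the allowance.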